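Which bonds are made and broken in the step `C[O:9][C:6][O:8]C.C[SiH:2](C)C>>C[O:9][C@@H:6]([O:8]C)[Si:2](C)(C)C`, and what stands at the reacting atoms on each side? C6-Si2 and C6-H2 have to be made, and Si2-H2 has to be broken. The step drawn here, read from left to right, is an insertion of a singlet carbene into the Si-H bond of a hydrosilane. The carbene, `C[O:9][C:6][O:8]C`, is dimethoxycarbene: C6 is bonded to O9 and O8 and to nothing else, and each of these oxygens carries a methyl group. The hydrosilane, `C[SiH:2](C)C`, is trimethylsilane: Si2 carries three methyl groups and H2. The product, `C[O:9][CH:6]([O:8]C)[Si:2](C)(C)C`, is one molecule, (dimethoxymethyl)trimethylsilane. Its C6 has four neighbours, O9, O8, Si2 and the former H2, where the carbene had two. H2 passes from Si2 to C6. Si2 again has four neighbours, the three methyl groups and now C6 in the place of H2. All three molecules are drawn without formal charge. Reaction energies are differences between the separate, relaxed molecules of the two sides; the comparison is of electronic energies in the gas phase; the geometries come from B3LYP-D3(BJ)/def2-SVP and stay the same at both levels. From B3LYP-D3(BJ)/def2-SVP to B3LYP-D3(BJ)/def2-TZVP this step's reaction energy goes from -44.8 kcal/mol to -41.4 kcal/mol: a shift of +3.4 kcal/mol. In this class, with 39 steps counted, the median shift is +4.1 kcal/mol and eight of ten fall between +3.0 kcal/mol and +4.9 kcal/mol; this step is among those counted and lies inside that span. With a further step of this class in hand, add 4.1 kcal/mol to the value at B3LYP-D3(BJ)/def2-SVP, and the result estimates its reaction energy at B3LYP-D3(BJ)/def2-TZVP; the margin is 1.1 kcal/mol, as far as that span reaches from the median; such a margin covers the move from one level to the other and says nothing of the error left at the second. Worked on this step, -44.8 kcal/mol plus 4.1 kcal/mol makes -40.7 kcal/mol, where B3LYP-D3(BJ)/def2-TZVP gives -41.4 kcal/mol, 0.7 kcal/mol away, inside the margin.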